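In `C=C/[CH:6]=[N+:8](\C)[CH2-:7].C[Se][CH:1]=[CH2:4]>>C=C[C@@H:6]1[N:8](C)[CH2:7][C@@H:1]([Se]C)[CH2:4]1`, what becomes of the bonds C6-C4, C7-C1, C6-N8 and C4-C1, and how high is the barrier?

The step drawn here, read from left to right, is a 1,3-dipolar cycloaddition of an azomethine ylide to an alkene.

Let us take the bonds one at a time. C6-C4 and C7-C1 are the two new bonds: neither is present in the two molecules on the left, and each joins an end of one molecule to an end of the other. C6-N8 is a double bond in the ylide, and it drops to a single bond. C4-C1 is the double bond of the alkene, and it drops to a single bond. N8-C7 is drawn as a single bond on both sides of the arrow.

Now look at each molecule. The ylide has a three-atom unit, C6, N8 and C7, with a formal positive charge on N8 and a formal negative charge on C7. C6 bears one hydrogen and a vinyl group, N8 bears a methyl group, and C7 is a methylene end. The double bond of that vinyl group is the same on both sides of the arrow. The alkene is methyl vinyl selenide: C1 bears one hydrogen and a methylselanyl group, and C4 is a methylene end. The vinyl-bearing carbon of the ylide thus meets the methylene end of the alkene, and the methylene end of the ylide meets the selenium-bearing carbon. At the saddle point the reacting atoms form a ring of five atoms, and the shape is exo.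

What is new in the product is a five-membered ring of four carbons and one nitrogen, free of formal charge, with the vinyl group on C6 and the methylselanyl group on C1; C6 and C1 are drawn as stereocentres.

Electronic energies in the gas phase, barriers from the complex of the two partners; both levels on geometries from B3LYP-D3(BJ)/def2-SVP. A complex of the two molecules lies 4.4 kcal/mol below them at B3LYP-D3(BJ)/def2-SVP, and the saddle point 2.7 kcal/mol below them: counted from the separated molecules the barrier would be negative, so the barriers here count from the complex. Keep basis-set superposition in mind: with a double-zeta basis, partners that sit close use each other's basis functions, so the complex and the saddle point both come out a few kcal/mol too low relative to the separated molecules. 1.7 kcal/mol at B3LYP-D3(BJ)/def2-SVP, 2.8 kcal/mol at B3LYP-D3(BJ)/def2-TZVP: this step's barrier moves by +1.1 kcal/mol between the two. For that change the class's median is +1.4 kcal/mol over 308 steps computed alike; eight of ten lie between +0.8 kcal/mol and +1.9 kcal/mol; this step lies inside that span. For a next step of this class computed alike: add the class's median to the barrier at B3LYP-D3(BJ)/def2-SVP and allow for 0.6 kcal/mol: in eight of ten or more of these steps the sum lay that near the barrier at B3LYP-D3(BJ)/def2-TZVP. For this step too the sum came within the allowance: 3.1 kcal/mol, 0.3 kcal/mol from its barrier at B3LYP-D3(BJ)/def2-TZVP; with nothing added the two barriers lie 1.1 kcal/mol apart; this step is itself among the 308 steps counted.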